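`CC(C)(C)[C:9]1=[CH:7][CH2:5]O[CH2:4]1>>CC(C)(C)[c:9]1[cH:7][cH:5]o[cH:4]1.[H][H]`

`C[Si](C)(C)[C:9]1=[CH:7][CH2:5]O[CH2:4]1>>C[Si](C)(C)[c:9]1[cH:7][cH:5]o[cH:4]1.[H][H]`

The two reactions shown share their class: either one, taken from left to right as drawn, is a loss of dihydrogen from a five-membered ring (a 1,4-elimination across the ring).

The tert-butyl member and the trimethylsilyl member both start from a five-membered ring in which an oxygen atom links the methylene carbons C4 and C5, and C7 and C9 share a double bond. On the right-hand side of both stand a furan ring and a molecule of dihydrogen. H5-H4 is the new bond, the one in dihydrogen; H5-C5 breaks, and C4-H4 breaks. Written with alternating bonds, the furan ring shows three further changes: C5-C7 rises to a double bond, C9-C4 rises to a double bond, and C7-C9 drops to a single bond. The changed group stands on C9 on both sides: a tert-butyl group in the tert-butyl member, a trimethylsilyl group in the trimethylsilyl member. C9 is an atom of C7-C9 and C9-C4; it stands next to C4, which gives up H4, and two bonds from C5, which gives up H5.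

Lower means further towards the negative; at 1.0 kcal/mol or less apart, two reaction energies are too close to call; a reaction energy is, for both members, the difference between the separate, relaxed molecules of the two sides, left-hand side subtracted from right-hand side; what is compared throughout is the reaction energy at B3LYP-D3(BJ)/def2-SVP in the gas phase; neither kind of energy has structures of its own: structures and harmonic frequencies are those of B3LYP-D3(BJ)/def2-SVP; free energy is meant at 298.15 K, with each molecule as an ideal gas at 1 atm; one molecule ends as two in both reactions: translation and rotation are gained at the cost of vibration, a gain of entropy that the free energy counts and the electronic energy does not.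

Taken in electronic energy, the reaction energy is 13.1 kcal/mol in the tert-butyl member's case and 11.8 kcal/mol in the trimethylsilyl member's: the trimethylsilyl member is lower in reaction energy by 1.3 kcal/mol.

The reaction energies in free energy are -0.9 kcal/mol (the tert-butyl member) and -2.3 kcal/mol (the trimethylsilyl member), so that the trimethylsilyl member lies 1.4 kcal/mol lower.

The difference, the trimethylsilyl member's reaction energy less the tert-butyl member's, is itself a reaction energy: that of a formal exchange, the trimethylsilyl member's reaction run forwards and the tert-butyl member's run backwards.

As the kind of energy changes, the tert-butyl member's reaction energy shifts by -14.0 kcal/mol, the trimethylsilyl member's by -14.1 kcal/mol; the difference reads -1.3 kcal/mol in electronic energy and -1.4 kcal/mol in free energy and so changes by 0.1 kcal/mol.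

For this class the count runs over 213 pairs, which draw on 178 reactions: 0.2 kcal/mol is the median size of a difference's change, 14.7 kcal/mol that of a reaction energy's shift; in eight pairs out of ten the change is 0.4 kcal/mol or less; ranking is possible in electronic energy for 88 pairs: in free energy the ranking comes out the same in 74, opposite in none, too close to call in 14; this pair is part of that count.

For one more pair from the class, the difference in free energy can be put equal to the one in electronic energy, a rule that is off by 0.4 kcal/mol or less eight times out of ten; in 74 of the 88 ranked pairs the lower member stays the same; one reaction energy alone shifts by 14.7 kcal/mol in the median, at least double the 0.2 kcal/mol of a difference; the counts compare one setting with the other and give no verdict on the harmonic treatment.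

For this pair the rule is off by 0.1 kcal/mol, a miss within the 0.4 kcal/mol that covers eight pairs in ten; in electronic energy as in free energy, the lower reaction energy belongs to the trimethylsilyl member.

How often such an estimate holds was counted on some computed cases of the class; for further cases it may hold less often.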